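Start with what sits on the reacting carbons. In the furan `CO[c:2]1[cH:1][cH:6][cH:9]o1`, C2 carries a methoxy group and C9 only a hydrogen; both flank the ring oxygen. In the alkene `N#C/[CH:4]=[CH:8]/Cl`, C4 bears the cyano group and C8 the chlorine. C2-C8 forms and C9-C4 forms in the same step, giving the oxygen-bridged bicycle `CO[C@:2]12[CH:1]=[CH:6][C@H:9](O1)[C@@H:4](C#N)[C@@H:8]2Cl`. The drawn structures also show that C1-C6 rises to a double bond, while C4-C8, C1-C2 and C6-C9 drop to single bonds. The reacting atoms make a ring of six at the transition state, and the path studied is the endo one.

From the structures, the forecaster reasoned that the methoxy group pushes electron density into the diene and that the cyano group pulls it out of the alkene. It reasoned that this pairing should bring the barrier down. The forecaster argued that this way of joining the ends would not put the cyano carbon at the best terminus, and that the chlorine would get in the way. The furan was also expected to give up its ring stabilisation on the way up. For the reaction energy, the forecaster thought that this same sacrifice should trim the gain from two new single bonds. It reasoned that the methoxy group would lose its conjugation once C2 is saturated.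

A word on conventions: unless something else is named, an energy here is an electronic energy at ωB97M-V/def2-TZVP on geometries from B3LYP-D3(BJ)/def2-SVP in the gas phase, and a barrier is counted from the separated molecules. For this saddle point the calculation gives a 20.1 kcal/mol barrier in electronic energy above the separated molecules at ωB97M-V/def2-TZVP//B3LYP-D3(BJ)/def2-SVP in the gas phase. On the height of the climb, the blind forecast of 21.0 kcal/mol for the barrier in electronic energy above the separated molecules at ωB97M-V/def2-TZVP//B3LYP-D3(BJ)/def2-SVP in the gas phase was 0.9 kcal/mol too high, which counts as a hit. The blind forecast of -13.0 kcal/mol for the reaction energy in electronic energy between the separate, relaxed molecules of the two sides at ωB97M-V/def2-TZVP//B3LYP-D3(BJ)/def2-SVP in the gas phase was 3.7 kcal/mol too high.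

That is one way of quoting the barrier. Next in line, going from electronic energy to electronic energy with zero-point energy at B3LYP-D3(BJ)/def2-SVP in the gas phase raises the barrier, counted from the separated molecules, by 1.1 kcal/mol. The enthalpy of activation is the heat content of the transition state above that of the starting materials, thermal energy included. Here going from electronic energy to enthalpy at B3LYP-D3(BJ)/def2-SVP in the gas phase moves the barrier, counted from the separated molecules, by 0.4 kcal/mol, which counts as about the same. The free energy is the next kind, and the computed value is a 34.6 kcal/mol barrier in free energy (harmonic, 1 atm) above the separated molecules at ωB97M-V/def2-TZVP//B3LYP-D3(BJ)/def2-SVP in the gas phase. With the soft vibrations handled differently one finds a 34.9 kcal/mol barrier in free energy (low modes after Grimme, 1 atm) above the separated molecules at ωB97M-V/def2-TZVP//B3LYP-D3(BJ)/def2-SVP in the gas phase. Changing the standard state leaves a 33.0 kcal/mol barrier in free energy (low modes after Grimme, 1 M) above the separated molecules at ωB97M-V/def2-TZVP//B3LYP-D3(BJ)/def2-SVP in the gas phase.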